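`CC[CH:1]=[N+:8]=[N-:4].CC(C)[C:2]#[CH:9]>>CC[C@H:1]1[N:8]=[N:4][CH:9]=[C:2]1C(C)C`

`COC(=O)[CH:1]=[N+:8]=[N-:4].CC(C)[C:2]#[CH:9]>>COC(=O)[C@@H:1]1[N:8]=[N:4][CH:9]=[C:2]1C(C)C`

The pair shown is made of two reactions of a single class: from left to right as drawn, a 1,3-dipolar cycloaddition of a diazo compound to an alkyne each time.

Both the ethyl member and the methoxycarbonyl member take the same alkyne, with an isopropyl group on C2 and a hydrogen on the terminal carbon C9. On the left-hand side of each reaction stand two separate molecules: this alkyne and a diazo compound whose chain runs C1, N8, N4, with a positive formal charge on N8 and a negative one on N4. On the right-hand side stands one neutral molecule, a ring of five atoms: C1, C2, C9, N4 and N8. The right-hand side has two bonds that the left-hand side lacks: C1-C2 forms and N4-C9 forms. As drawn, no link between two atoms is gone; the changes among the existing bonds are changes of order. C1-N8 drops to a single bond, and C2-C9, triple on the left, is double on the right. The one group that is changed is an ethyl group in the ethyl member and a methoxycarbonyl group, attached through its carbonyl carbon, in the methoxycarbonyl member. On both sides of both reactions this group is bonded directly to C1, an atom whose bonds change.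

The level B3LYP-D3(BJ)/def2-SVP and electronic energy are common to the four reaction energies; two reaction energies within 1.0 kcal/mol of each other are too close to call; otherwise the more negative one is named as the lower; the structures of reactants and products were optimised once, in the gas phase, and both media use them; a reaction energy is, for both members, the difference between the separate, relaxed molecules of the two sides, left-hand side subtracted from right-hand side. For the reaction energy in the gas phase the calculation returns -56.9 kcal/mol for the ethyl member and -46.4 kcal/mol for the methoxycarbonyl member, so that the ethyl member lies 10.5 kcal/mol lower. The reaction energies in a conductor-like polarizable continuum model of acetonitrile are -58.6 kcal/mol (the ethyl member) and -47.4 kcal/mol (the methoxycarbonyl member): the ethyl member is lower in reaction energy by 11.2 kcal/mol. The difference, the methoxycarbonyl member's reaction energy less the ethyl member's, is what a formal exchange would cost or give: the methoxycarbonyl member's reaction forwards together with the ethyl member's backwards. From the gas phase to the conductor-like model of acetonitrile, -1.7 kcal/mol is the shift of the ethyl member's reaction energy and -1.0 kcal/mol that of the methoxycarbonyl member's: the difference goes from +10.5 kcal/mol to +11.2 kcal/mol, a change of 0.7 kcal/mol. For this class the count runs over 329 pairs, which draw on 315 reactions: by size, reaction energies shift by 1.0 kcal/mol in the median and differences change by 0.6 kcal/mol; eight in ten differences change by no more than 1.6 kcal/mol; 261 pairs can be ranked in the gas phase, and in the conductor-like model of acetonitrile the ranking is unchanged in 227, reversed in none and lost, as too close, in 34; this pair is part of that count. For a pair of the class that was not counted, take the difference as it stands in the gas phase and use that value in the conductor-like model of acetonitrile: eight pairs out of ten stay within 1.6 kcal/mol; the lower member stays the lower in 227 of 261 pairs that can be ranked; the 0.6 kcal/mol of a difference compares with 1.0 kcal/mol for a reaction energy on its own: larger, though not double; the counts compare one setting with the other and give no verdict on the continuum model. For this pair the rule is off by 0.7 kcal/mol, a miss within the 1.6 kcal/mol that covers eight pairs in ten; and the ethyl member keeps the lower reaction energy from the gas phase to the conductor-like model of acetonitrile.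

How often such an estimate holds was counted on some computed cases of the class; for further cases it may hold less often.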